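The bonds to be made and broken, named by their atom labels, stand in the reaction `Clc1ccc([C:1]#[N+:2][S-:4])cc1.CO[CH:5]=[CH2:7]>>CO[C@@H:5]1[S:4][N:2]=[C:1](c2ccc(Cl)cc2)[CH2:7]1`. The step drawn here, read from left to right, is a 1,3-dipolar cycloaddition of a nitrile sulfide to an alkene.

The nitrile sulfide `[S-:4][N+:2]#[C:1]c1ccc(Cl)cc1` has a chain of three labelled atoms, C1, N2 and S4. C1 is triple-bonded to N2. N2 carries the formal positive charge and is singly bonded to S4, and S4 carries the formal negative charge and has no other neighbour. The remaining substituent on C1 is a para-chlorophenyl group, joined through a ring carbon, with the chlorine para to that attachment. The bonds of this benzene ring stay as drawn in the step.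

The alkene `[CH2:7]=[CH:5]OC` has its double bond between C5 and C7. C5 carries a methoxy group, joined through oxygen, and one hydrogen. C7 is a methylene end with two hydrogens.

C1-C7 and S4-C5 have to be made, and no bond has to be broken outright. The new connections join the aryl-bearing carbon of the nitrile sulfide to the methylene end of the alkene, and its sulfur to the methoxy-bearing carbon. C7-C5 drops to a single bond. C1-N2, triple as drawn in the reactant, is a double bond in the product.

What is new in the product is a neutral five-membered ring of S4, N2, C1, C7 and C5. C1 keeps its aryl group, C7 is now a ring methylene, and C5 bears methoxy, hydrogen and sulfur as a stereocentre, drawn as a single configuration.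

The geometries come from B3LYP-D3(BJ)/def2-SVP; the barriers, electronic energies in the gas phase, count from the separated molecules. At B3LYP-D3(BJ)/def2-SVP this step's barrier is 3.6 kcal/mol, at B3LYP-D3(BJ)/def2-TZVP 6.1 kcal/mol: a move by +2.5 kcal/mol. That move has a median of +3.0 kcal/mol in its class (453 steps computed alike) and runs from +2.2 kcal/mol to +4.1 kcal/mol in eight of ten: this step lies inside that span. What to allow for on a next step of this class computed alike: 1.1 kcal/mol around the barrier at B3LYP-D3(BJ)/def2-SVP with the class's median added, as in eight of ten or more of these steps. This step's own sum, 6.6 kcal/mol, misses its barrier at B3LYP-D3(BJ)/def2-TZVP by 0.5 kcal/mol: within the allowance.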